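`CC[c:8]1o[cH:7][cH:4][cH:6]1.N#C/[CH:2]=[CH:5]/Cl`

Bonds made in this step: C8-C5 forms and C7-C2 forms. These are the two new bonds between the furan `CC[c:8]1[cH:6][cH:4][cH:7]o1` and the alkene `N#C/[CH:2]=[CH:5]/Cl`. Inside the furan, C8-C6 drops to a single bond and C4-C7 drops to a single bond, while C6-C4 rises to a double bond. In the alkene, C5-C2 drops to a single bond. With labels the whole step reads `CC[c:8]1o[cH:7][cH:4][cH:6]1.N#C/[CH:2]=[CH:5]/Cl>>CC[C@@:8]12O[C@@H:7]([CH:4]=[CH:6]1)[C@@H:2](C#N)[C@@H:5]2Cl`.

Who carries what: C8 bears the ethyl group and is joined to the ring oxygen, and so is C7. C2 bears the cyano group and C5 the chlorine. So in the product `CC[C@:8]12[CH:6]=[CH:4][C@H:7](O1)[C@@H:2](C#N)[C@@H:5]2Cl` the chlorine-bearing carbon ends up next to the ethyl-bearing carbon, and the oxygen bridges C8 and C7.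

At the saddle point the reacting atoms form a ring of six atoms, and the approach is endo. The saddle point and the minima on both sides were optimised at B3LYP-D3(BJ)/def2-SVP in the gas phase; every other level is a single point on those structures.

Questions for later: how high is the barrier at the geometry's own level? What does each other level make of the same set of structures? What is the share of the dispersion term?

Convention for these notes: energies are given in electronic energy at B3LYP-D3(BJ)/def2-SVP in the gas phase, unless something else is named, and a barrier is counted from the separated molecules.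

Barriers, taken one functional after another: with the saddle point and the minima on both sides kept as optimised at B3LYP-D3(BJ)/def2-SVP, the barrier in electronic energy above the separated molecules in the gas phase comes to 16.2 kcal/mol at B3LYP-D3(BJ)/def2-SVP, 26.5 kcal/mol at B3LYP/def2-SVP, 16.9 kcal/mol at M06-2X/6-311+G(d,p), 16.1 kcal/mol at PBE0-D3(BJ)/def2-TZVP, 18.3 kcal/mol at ωB97X-D/def2-SVP and 22.5 kcal/mol at ωB97X-D/def2-TZVP.

Reaction energies next. At the geometry's own level the step comes with a reaction energy of -10.4 kcal/mol in electronic energy between the separate, relaxed molecules of the two sides at B3LYP-D3(BJ)/def2-SVP in the gas phase. Leaving the dispersion term out gives a reaction energy of 0.1 kcal/mol in electronic energy between the separate, relaxed molecules of the two sides at B3LYP/def2-SVP//B3LYP-D3(BJ)/def2-SVP in the gas phase. The next two levels give a reaction energy of -15.6 kcal/mol in electronic energy between the separate, relaxed molecules of the two sides at M06-2X/6-311+G(d,p)//B3LYP-D3(BJ)/def2-SVP in the gas phase and a reaction energy of -15.1 kcal/mol in electronic energy between the separate, relaxed molecules of the two sides at PBE0-D3(BJ)/def2-TZVP//B3LYP-D3(BJ)/def2-SVP in the gas phase. The last functional, with its two basis sets, gives a reaction energy of -16.0 kcal/mol in electronic energy between the separate, relaxed molecules of the two sides at ωB97X-D/def2-SVP//B3LYP-D3(BJ)/def2-SVP in the gas phase and a reaction energy of -11.6 kcal/mol in electronic energy between the separate, relaxed molecules of the two sides at ωB97X-D/def2-TZVP//B3LYP-D3(BJ)/def2-SVP in the gas phase.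

Now the shifts of the barrier against the geometry's own level, same order. For the dispersion term, at B3LYP-D3(BJ)/def2-SVP, in electronic energy, the D3(BJ) dispersion term lowers the barrier, counted from the separated molecules, by 10.2 kcal/mol. Going from B3LYP-D3(BJ)/def2-SVP to M06-2X/6-311+G(d,p)//B3LYP-D3(BJ)/def2-SVP, in electronic energy in the gas phase, moves the barrier, counted from the separated molecules, by 0.7 kcal/mol, which counts as about the same. Going from B3LYP-D3(BJ)/def2-SVP to PBE0-D3(BJ)/def2-TZVP//B3LYP-D3(BJ)/def2-SVP, in electronic energy in the gas phase, moves the barrier, counted from the separated molecules, by 0.2 kcal/mol, which counts as about the same. Going from B3LYP-D3(BJ)/def2-SVP to ωB97X-D/def2-SVP//B3LYP-D3(BJ)/def2-SVP, in electronic energy in the gas phase, raises the barrier, counted from the separated molecules, by 2.1 kcal/mol. Going from B3LYP-D3(BJ)/def2-SVP to ωB97X-D/def2-TZVP//B3LYP-D3(BJ)/def2-SVP, in electronic energy in the gas phase, raises the barrier, counted from the separated molecules, by 6.3 kcal/mol.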